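Here is today's problem: take `C[C@@H:2]1C[N:5](N)[CH2:9][O:7]1>>[O:7]=[CH2:9].C[C@@H:2]1C[N:5]1N`, in which a five-membered ring gives up a small carbonyl molecule and leaves a three-membered ring. How high is the barrier, and what is the reaction energy? Give both in the following convention. Bond orders (Wiberg, IAO basis) and IAO charges are ours, at B3LYP-D3(BJ)/def2-SVP on the geometries of the RGD1 data set. The saddle point and the energies are that set's own: electronic energies at B3LYP-D3/TZVP in the gas phase, each side as the set optimised it, each molecule on its own. The set assigned the saddle point to this reaction with a trained classifier, and it reports no path followed from it at a DFT level.

Let us read the structures. In the reactant, O7 is bonded to C2 and to C9, and N5 is bonded to C9. In the products, N5 is bonded to C2 in the small ring, while O7 and C9 stand alone as a carbonyl pair. So what has to change? C2-N5 forms, C2-O7 breaks, C9-N5 breaks, and C9-O7 rises to a double bond. You can see that the reacting atoms C2, O7, C9 and N5 form a ring of four atoms at the transition state.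

How far has each bond come at the saddle point? On the two bonds at C2: C2-O7 has made 74% of its change in bond order at the transition state, and C2-N5 has made 38% of its change in bond order. What about the bond between the methylene carbon and nitrogen? Here C9-N5 has made 19% of its change in bond order. Which of the two breaking bonds has changed further? At the transition state, C9-N5 is less advanced than C2-O7. How evenly do the changes share the work? The bond orders yield a synchronicity of 0.66 at the transition state. Where does that place the saddle point? On average, by the same measure, the saddle point is central.

Now, how high is the climb? The calculation finds a barrier of 65.8 kcal/mol above the reactant. And where do the products lie? You get a 34.9 kcal/mol reaction energy. For the way back the computed figure is a reverse barrier of 31.0 kcal/mol above the separate products.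

Answer: a barrier of 65.8 kcal/mol above the reactant at B3LYP-D3/TZVP; a reaction energy of 34.9 kcal/mol at B3LYP-D3/TZVP.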